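What could the forecaster see, and what was hidden? In view were the two drawn structures, `C/[CH:5]=[C:2](\N)[CH2:8][C:7](=O)O` and `C[CH:5]([C:7](=O)O)[C:2](N)=[CH2:8]`, the list of bonds that change, and the level and medium asked about. Hidden was every number. From the drawings alone anyone can read the bookkeeping. The carboxyl carbon C7 sits on the methylene carbon C8 in the reactant and on C5 in the product. C8-C7 breaks, and C7-C5 forms. C2 bears the amino group and lies between C5 and C8. C2-C5 drops to a single bond, and C8-C2 rises to a double bond. The reacting atoms C7, C5, C2 and C8 close a ring of four atoms at the transition state.

How did the reasoning run from there? The forecaster reasoned, mistakenly, that a carbon group migrating across three carbons could not keep bonding overlap to both termini at once (carbon can do so, for instance by migrating with inversion). It reasoned that such a shift should therefore be costly, and that the migrating group would be almost detached from both ends at the saddle point. The amino group on the middle carbon was expected to help only weakly. The forecaster thought that the oxygens on C7 could take up some electron density, and that this polarisation should take something off the barrier. It reasoned that charge separation would go unrewarded without a solvent, so the barrier should stay very high. The forecaster judged the two minima to be close in energy, and it concluded that both partial bonds should be long and almost equal. From the same near balance it expected a central transition state.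

What has to be known before any of this can be weighed? The geometry of the saddle point comes ahead of any energy. The optimised structure has C7-C5 at 1.76 Å at the transition state, against C7-C5 at 1.52 Å at the product end of the path. On that distance, the blind forecast of 2.15 Å for C7-C5 at the transition state came out 0.39 Å too long. The departing bond is the next to ask about. In the calculation it starts as C8-C7 at 1.51 Å at the reactant end of the path and stands as C8-C7 at 1.76 Å at the transition state. The forecast of 2.15 Å for C8-C7 came out 0.39 Å too long.

Is this point really a saddle for the migration? The vibrational analysis shows a single imaginary frequency of 790i cm-1, and within that mode C7-C5 makes up 47% of the stretching of the two forming and breaking bonds in the imaginary mode.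

Distances say how stretched a bond is; how much bonding remains is a separate question, and it needs a definition: by bond order is meant the Wiberg bond order in the IAO basis, by charge the IAO charge, at B3LYP-D3(BJ)/def2-SVP. The calculation finds C7-C5 with a bond order of 0.63 at the transition state and C8-C7 with a bond order of 0.64. Along the carbon frame it has C8-C2 with a bond order of 1.11 and C2-C5 with a bond order of 1.09. Does C7 change its charge on the way? It goes from C7 with a charge of 0.53 e at the reactant end of the path to C7 with a charge of 0.49 e at the transition state. How far along do the two bonds stand when counted as one? Here on average the two forming and breaking bonds stand at 50% of their change in bond order. Where the saddle point lies on the path: the blind forecast that the transition state would be central holds: the saddle point is central.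

How high is the climb, and between what ends? A convention must come before the figures: what follows is electronic energy at ωB97M-V/def2-TZVP on geometries from B3LYP-D3(BJ)/def2-SVP in the gas phase wherever nothing else is named, with each barrier counted from the minimum at the reactant end of the path. The two minima are linked by a reaction energy in electronic energy between the minima at the two ends of the path at ωB97M-V/def2-TZVP//B3LYP-D3(BJ)/def2-SVP in the gas phase that comes to 0.4 kcal/mol. The saddle point itself stands at a barrier of 61.6 kcal/mol in electronic energy above the minimum at the reactant end of the path at ωB97M-V/def2-TZVP//B3LYP-D3(BJ)/def2-SVP in the gas phase. As to that height, the blind forecast of 48.0 kcal/mol for the barrier in electronic energy above the minimum at the reactant end of the path at ωB97M-V/def2-TZVP//B3LYP-D3(BJ)/def2-SVP in the gas phase came out 13.6 kcal/mol too low.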